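`C[S@:1](=[O:4])[CH2:2]/[CH:5]=[CH:3]/c1ccco1`

The bond to be made is C3-O4 and the bond to be broken is C2-S1, in the reaction `C[S@:1](=[O:4])[CH2:2]/[CH:5]=[CH:3]/c1ccco1>>C[S:1][O:4][C@H:3](c1ccco1)[CH:5]=[CH2:2]`. The step drawn here, read from left to right, is a [2,3]-sigmatropic rearrangement of an allylic sulfoxide or selenoxide (the Mislow-Evans type).

The reactant, `C[S@:1](=[O:4])[CH2:2]/[CH:5]=[CH:3]/c1ccco1`, is a neutral sulfoxide. Its sulfur, S1, is a stereocentre as drawn and carries three groups: a methyl group, the oxygen O4 through a drawn double bond, and the methylene carbon C2. C2 is joined to C5, and C5 and C3 are the two carbons of an alkene drawn trans. Each of these two alkene carbons bears one hydrogen. C3, the alkene end remote from sulfur, also bears a furan ring, attached through the ring carbon next to the furan oxygen. In the reactant, O4 and C3 are joined through the chain of S1, C2 and C5, with no direct bond between them. The furan ring and the methyl group on sulfur have no bond among those that change, and the same atoms stand on both sides of the arrow, so the step is an isomerisation.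

Three further bonds change in the same step. C5-C2 rises to a double bond. C3-C5 drops to a single bond. S1-O4 drops to a single bond. At the saddle point, the reacting atoms S1, C2, C5, C3 and O4 form a ring of five atoms.

The product, `[CH2:2]=[CH:5][C@H:3]([O:4][S:1]C)c1ccco1`, is a sulfenate ester. Its sulfur now bears the methyl group and O4, and C3, a stereocentre as drawn, bears O4, the furan ring, a hydrogen and C5. C5 and C2 now make up a terminal vinyl group.

Both barriers are electronic energies in the gas phase, counted from the reactant at its lowest located minimum, on geometries from B3LYP-D3(BJ)/def2-SVP. 12.6 kcal/mol at B3LYP-D3(BJ)/def2-SVP, 25.8 kcal/mol at ωB97M-V/def2-TZVP: this step's barrier moves by +13.2 kcal/mol between the two. Over 99 steps of the class, computed alike, that change has a median of +12.1 kcal/mol; its middle eight tenths run from +7.3 kcal/mol to +13.6 kcal/mol: this step lies inside that span. In eight of ten or more of these steps the class's median, added to the barrier at B3LYP-D3(BJ)/def2-SVP, gave the barrier at ωB97M-V/def2-TZVP to within 4.8 kcal/mol: on a next step of the class computed alike allow for that much. For this step the sum is 24.7 kcal/mol and the barrier at ωB97M-V/def2-TZVP 25.8 kcal/mol: 1.1 kcal/mol apart, within the allowance; without the median added the miss is 13.2 kcal/mol; this step is itself among the 99 steps counted.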